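Look at the groups around the reacting atoms in the reaction as drawn: `COC(=O)C[C@H:4](C)[C:2](=O)[CH:1]=[N+:5]=[N-:3]>>COC(=O)C[C@H:4](C)[CH:1]=[C:2]=O.[N:5]#[N:3]`. As drawn, from left to right, this step is a Wolff rearrangement.

What do you have on the left? One molecule, built around a ketone carbon, C2. On one side of C2 stands C1, a carbon with one hydrogen and a diazo group made of N5 and N3; N5 carries the formal plus charge and N3 the formal minus charge. On the other side of C2 stands C4, a stereocentre bearing a hydrogen, a methyl group and a methylene group that carries the methyl ester.

And on the right? Two molecules. One is a ketene, with the oxygen on C2 at the end of two adjacent double bonds. The other is dinitrogen, made of N5 and N3.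

Which bonds are new and which are gone? C4-C1 forms, a new bond between carbons that were apart on the left, with C2 between them. C4-C2 breaks. C1-N5 breaks. C2-C1 rises to a double bond, and N5-N3 rises to a triple bond.

What does C2 hold on the right? Its oxygen and C1, two neighbours where the left side shows three. Both products are neutral as drawn, with the formal charges of N5 and N3 gone.

In this class one molecule becomes two; each reaction energy is the difference between the separate, relaxed molecules of the two sides: what the product side has, less what the reactant side has; the geometries, the harmonic frequencies and the energies all come from one level, B3LYP-D3(BJ)/def2-SVP in the gas phase. The electronic reaction energy of this step, -20.9 kcal/mol, becomes -23.7 kcal/mol with zero-point energy: the correction amounts to -2.8 kcal/mol. The correction is a change in zero-point energy, the energy that every vibration keeps even at absolute zero: two molecules made from one have fewer vibrations together than the one had. Class aside, over 8,144 computed steps in which one molecule becomes two, none larger than 24 non-hydrogen atoms, the median of the corrections is -3.8 kcal/mol and four in five fall between -5.0 kcal/mol and -2.4 kcal/mol; where no class is known, take 3.8 kcal/mol off the electronic reaction energy and keep a margin of 1.4 kcal/mol. The 110 steps counted for this class have their median correction at -2.9 kcal/mol, and four in five of the corrections lie between -3.0 kcal/mol and -2.7 kcal/mol; this step's own correction lies inside that range. To estimate the reaction energy with zero-point energy of a further step of this class, take 2.9 kcal/mol off its electronic reaction energy and allow 0.2 kcal/mol, as far as that range reaches from the median; it is the correction's spread that the margin measures: how accurate the reaction energy is at this level is another matter. For this step the count of molecules alone leads to -24.7 kcal/mol, the calculation to -23.7 kcal/mol: a gap of 1.0 kcal/mol, inside the count's margin of 1.4 kcal/mol. The class's rule, worked likewise: -20.9 kcal/mol less 2.9 kcal/mol gives -23.8 kcal/mol, 0.1 kcal/mol from the computed -23.7 kcal/mol, inside the class's margin of 0.2 kcal/mol; of the two the class's rule lands nearer. This step's electronic reaction energy is better taken from ωB97M-V/def2-TZVP, which on the same geometries gives -31.8 kcal/mol.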